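How far does the barrier of this step depend on the calculation behind it, and what should I allow for on the next step of its kind?

Start with the groups on the reacting atoms, which the drawing shows: `O=[C:8]=[CH:1]F.FC(F)(F)c1cccc([CH:5]=[O:2])c1>>O=[C:8]1[C@H:1](F)[C@H:5](c2cccc(C(F)(F)F)c2)[O:2]1`. As drawn, from left to right, this step is a [2+2] cycloaddition of a ketene with a carbonyl compound to a beta-lactone.

The left molecule, `O=[C:8]=[CH:1]F`, is the ketene. Its C8 carries two double bonds, one to an unlabelled oxygen and one to C1, and it bears no other group. C1 bears one fluorine and one hydrogen. The right molecule, `[O:2]=[CH:5]c1cccc(C(F)(F)F)c1`, is an aldehyde. Its C5 is double-bonded to O2 and bears one hydrogen and a benzene ring. That ring carries a trifluoromethyl group meta to the ring carbon that holds C5.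

Now take the bonds, one at a time. Two bonds form, and each joins the two molecules. C1-C5 links the fluorine-bearing carbon to the aldehyde carbon. C8-O2 links the central carbon of the ketene to the aldehyde oxygen. Two double bonds of the reactants remain as links between the same atoms: C1-C8 drops to a single bond, and C5-O2 drops to a single bond. The oxygen on C8 stays double-bonded to it as drawn, and the fluorine on C1 stays in place.

What is new in the product, `O=[C:8]1[O:2][C@@H:5](c2cccc(C(F)(F)F)c2)[C@H:1]1F`, is a four-membered ring of O2, C8, C1 and C5. In that ring C8 is a carbonyl carbon bound to O2, while C1 and C5 are both drawn as stereocentres, each with its configuration given in the structure.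

Gas phase, electronic energies, barriers from the separated molecules; the geometries come from B3LYP-D3(BJ)/def2-SVP. At B3LYP-D3(BJ)/def2-SVP this step's barrier is 7.7 kcal/mol, at B3LYP-D3(BJ)/def2-TZVP 10.2 kcal/mol: a move by +2.5 kcal/mol. Over 357 steps of the class, computed alike, that change has a median of +3.0 kcal/mol; its middle eight tenths run from +2.2 kcal/mol to +4.1 kcal/mol: this step lies inside that span. For a next step of this class computed alike: add the class's median to the barrier at B3LYP-D3(BJ)/def2-SVP and allow for 1.1 kcal/mol: so near the sum came to the barrier at B3LYP-D3(BJ)/def2-TZVP in eight of ten or more of these steps. For this step too the sum came within the allowance: 10.7 kcal/mol, 0.5 kcal/mol from its barrier at B3LYP-D3(BJ)/def2-TZVP.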